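The case opens at the reactant end of the path, where every bond of the ester stands as drawn. The reaction is `CC[CH2:9][C@H:2](C=O)[O:7][CH:6]=[O:4]>>CC/[CH:9]=[CH:2]\C=O.[O:7]=[CH:6][OH:4]`.

As drawn, from left to right, this step is an ester pyrolysis (syn elimination of an acid from a carboxylic or carbonic ester).

In the reactant, C2 is a stereocentre that carries the aldehyde group, the ester oxygen O7 and the chain, which starts at C9. O7 is joined to C6, and C6 bears the carbonyl oxygen O4. C9 is the chain carbon bonded to C2, and it carries H9 among its hydrogens; an ethyl group completes the chain on C9.

Comparing the two sides of the arrow, one bond forms and two break: H9-O4 forms, H9-C9 breaks and C2-O7 breaks. The drawing shows three further changes. C9-C2 rises to a double bond, O7-C6 rises to a double bond, and C6-O4 drops to a single bond. One product keeps the aldehyde group, the ethyl group and the pair C9 and C2. The other is the acid, built from O7, C6, O4 and H9. At the transition state the calculation has the reacting atoms in a ring of six atoms: H9, C9, C2, O7, C6 and O4.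

Here the level is B3LYP-D3(BJ)/def2-SVP in the gas phase, energies are told in electronic energy and a barrier is measured from the minimum at the reactant end of the path, save where something else is named. In the same way, by bond order is meant the Wiberg bond order in the IAO basis, by charge the IAO charge. Along the path the bonds change in one stage.

The bonds to look at along the way are H9-O4, H9-C9 and C2-O7. In the calculation, the point at 24% of the stretch of the path in which the bonds change has an electronic energy at B3LYP-D3(BJ)/def2-SVP in the gas phase of 32.4 kcal/mol above the minimum at the reactant end of the path, with 1.80 Å for H9-O4 (bond order 0.05), 1.10 Å for H9-C9 (0.85), 1.77 Å for C2-O7 (0.72).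

Where does the transition state lie? The transition state is reached at 64% of the stretch of the path in which the bonds change. Judged by how far the bond changes have come at the transition state, 50% on average (under 40% early, over 60% late), the transition state is central; the per cent of the stretch says where it lies on the way, which is another measure.

How high does the transition state stand? The calculation finds a barrier that comes to 48.8 kcal/mol above the minimum at the reactant end of the path, in electronic energy at B3LYP-D3(BJ)/def2-SVP in the gas phase. Beside it stands a barrier that comes to 55.0 kcal/mol above the minimum at the reactant end of the path, in electronic energy at ωB97M-V/def2-TZVP//B3LYP-D3(BJ)/def2-SVP in the gas phase.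

How do H9-O4, H9-C9 and C2-O7 stand past the transition state? The point at 74% of the stretch of the path in which the bonds change has an electronic energy at B3LYP-D3(BJ)/def2-SVP in the gas phase of 43.4 kcal/mol above the minimum at the reactant end of the path, with 1.16 Å for H9-O4 (bond order 0.56), 1.49 Å for H9-C9 (0.25), 2.09 Å for C2-O7 (0.17). The point at 74% of that stretch is not the path's end: its energy stands 34.5 kcal/mol above the minimum at the product end of the path. The step carries an 8.9 kcal/mol reaction energy between the minima at the two ends of the path, in electronic energy at B3LYP-D3(BJ)/def2-SVP in the gas phase.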